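What could the forecaster see? It had the structures, the two bonds that change, the level and the medium; it had no number of the calculation. The reaction as drawn is `C[C@]1(C=C)[C@@H](O)[C@@H]([C@@]23CC[C@H]([C@@]([C@H](OC(CSc4n[n:7]ccc4)=O)C1)([C@@H]2C(=O)CC3)C)C)C.[CH3:6][Cl:1]>>[n+:7]1([CH3:6])cccc(SCC(=O)O[C@H]2[C@@]3([C@H](C)CC[C@@]4([C@H]3C(=O)CC4)[C@H]([C@@H]([C@](C)(C=C)C2)O)C)C)n1.[Cl-:1]`. What happens here is a displacement of halide from an alkyl halide by the ring nitrogen of a pyridine-type ring. The substrate carries a hydroxyl group, a ring ketone and a vinyl group on its polycyclic skeleton. Its ester side chain ends in a sulfur atom joined to a six-membered ring with two adjacent nitrogen atoms, and N7 is one of these. N7-C6 forms and C6-Cl1 breaks, so chloride leaves and N7 carries the methyl group and a formal positive charge in the product.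

What can somebody with structures alone say about the barrier? The forecaster reasoned that two neutral partners become a cation and an anion, and that only attraction within the ion pair would offer relief. It concluded that the transition state should be costly. The forecaster judged that N7 would face little obstruction at the methyl carbon. The forecaster argued that the neighbouring ring nitrogen would make N7 less basic than the nitrogen of a simple pyridine. It judged chloride to be only a moderate leaving group here. It expected the large ring system to be polarizable enough to bring the barrier slightly under that of very small amines.

What would the transition state look like? The forecaster expected the step to be strongly uphill, so it pictured a late transition state. It expected C6-Cl1 to be greatly stretched. It expected N7-C6 to be fairly short, and that this bond would remain clearly longer than the finished one.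

What is the barrier? Both energies and geometries were produced by OrbMol v2, which is a neural network potential. The scale is gas-phase electronic energy, from the complex of both partners, unless said otherwise. The two partners face a barrier that comes to 35.1 kcal/mol. The blind guess of 31.0 kcal/mol for the barrier proved 4.1 kcal/mol too low. The path started from one starting conformer.

What shape does the saddle point have at C6? The computed structure has an angle N7-C6-Cl1 of 170° at the transition state. How close is N7 to C6 there? Beside N7-C6 at 1.46 Å in the path's last minimum, the calculation sets N7-C6 at 1.86 Å in the transition structure. The guess of 1.93 Å for N7-C6 was 0.07 Å too long.

Distance alone leaves open how much bonding is present. The charges and the Wiberg bond orders are those of GFN2-xTB. The two changing bonds appear as N7-C6 with a bond order of 0.50 in the transition state and C6-Cl1 with a bond order of 0.40.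

One distance remains open: how far does chlorine stand from C6? Beside C6-Cl1 at 1.79 Å at the start of the path, the saddle point geometry shows a C6-Cl1 distance of 2.41 Å at the saddle point. The forecast of 2.40 Å for C6-Cl1 proved 0.01 Å too short. The potential was fitted to ωB97M-V with def2-TZVPD.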